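`COC[C:7]1=[CH:1][C:5](=O)[C@@H:8]1[Si](C)(C)C>>COC/[C:7]([CH:1]=[C:5]=O)=[CH:8]\[Si](C)(C)C`

`C[Si](C)(C)[C@H:8]1[C:5](=O)[CH:1]=[C:7]1c1ncco1>>C[Si](C)(C)/[CH:8]=[C:7](\c1ncco1)[CH:1]=[C:5]=O`

The two reactions shown share their class: either one, taken from left to right as drawn, is an electrocyclic ring opening of a cyclobutenone to a vinylketene.

The methoxymethyl member and the oxazol-2-yl member share one reacting core. On the left-hand side of each stands a four-membered carbocycle with one ring double bond, a ring carbonyl group and a trimethylsilyl group on a ring carbon. Its ring atoms run C7, C1, C5, C8 and back to C7: C1-C7 is the double bond, C5 bears the carbonyl oxygen, and C8 bears the trimethylsilyl group and one hydrogen. On the right-hand side of each stands an open chain, with the ketene unit at one end and C8 at the other. The C5-C8 bond breaks, and the ring is gone; no new bond joins two atoms that are unconnected on the left-hand side. C5-C1 rises to a double bond, C7-C8 rises to a double bond, and C1-C7 drops to a single bond. The one group that is changed sits on C7 on both sides: a methoxymethyl group, attached through its methylene carbon, in the methoxymethyl member, and an oxazol-2-yl ring, attached through the ring carbon between nitrogen and oxygen, in the oxazol-2-yl member. C7 is itself an atom whose bonds change, and it is bonded to C1 and C8 on each side.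

The reaction energies compared are electronic ones, for the gas phase; right-hand side less left-hand side, taken between the reactant and the product, each at its lowest located minimum: that is either member's reaction energy; which member has the lower, that is the more negative, reaction energy is said only for differences above 1.0 kcal/mol; structures are not part of the comparison: reactants and products are those optimised at B3LYP-D3(BJ)/def2-SVP for both levels. The reaction energies at B3LYP-D3(BJ)/def2-SVP are -3.8 kcal/mol (the methoxymethyl member) and -1.5 kcal/mol (the oxazol-2-yl member); the methoxymethyl member's reaction energy is the lower of the two, by 2.3 kcal/mol. At B3LYP-D3(BJ)/def2-TZVP, -6.8 kcal/mol is computed as the reaction energy of the methoxymethyl member, -3.1 kcal/mol as that of the oxazol-2-yl member: the methoxymethyl member is lower in reaction energy by 3.7 kcal/mol. Subtracting the methoxymethyl member's reaction energy from the oxazol-2-yl member's gives the energy of a formal exchange: the oxazol-2-yl member's reaction forwards, the methoxymethyl member's backwards. The methoxymethyl member's reaction energy shifts by -3.0 kcal/mol between B3LYP-D3(BJ)/def2-SVP and B3LYP-D3(BJ)/def2-TZVP; the oxazol-2-yl member's shifts by -1.6 kcal/mol; the difference was +2.3 kcal/mol and becomes +3.7 kcal/mol: a change of 1.4 kcal/mol. For 350 pairs from 307 reactions of the class, 0.7 kcal/mol is the median size of a difference's change, 1.9 kcal/mol that of a reaction energy's shift; in eight pairs out of ten the change is 1.4 kcal/mol or less; a lower member is named at B3LYP-D3(BJ)/def2-SVP in 259 pairs; at B3LYP-D3(BJ)/def2-TZVP that member stays lower in 220, gives way in none, and the call is too close in 39; this pair was itself counted. In the case of one more pair from this class, estimate the difference at B3LYP-D3(BJ)/def2-TZVP by the one at B3LYP-D3(BJ)/def2-SVP; eight times out of ten the two lie within 1.4 kcal/mol; the lower member stays the lower in 220 of 259 pairs that can be ranked; single reaction energies are shifted at least twice as much, 1.9 kcal/mol against 0.7 kcal/mol in the median; the counts compare one setting with the other and give no verdict on either level. This pair: a change of 1.4 kcal/mol in the difference, within the 1.4 kcal/mol that covers eight pairs in ten; the ranking is the same both times: the methoxymethyl member lies lower at B3LYP-D3(BJ)/def2-SVP and at B3LYP-D3(BJ)/def2-TZVP.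

How often such an estimate holds was counted on some computed cases of the class; for further cases it may hold less often.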